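How high is the barrier when an aromatic ring swings past its neighbour? We put both drawings on the board: `CO[C@@H]1OC2(CCN(Cc3ccccc3)CC2)c2c[s:4][c:2](-[c:1]3[c:8]4[cH:6]cccc4cc[cH:9]3)[c:5]2[CH2:7]1`, case A, and `COc1cc(Nc2ccc3n[n:10][c:14](-[c:11]4[cH:12]ccc5n(C)c[cH:15][c:13]54)[n:16]3c2)cc(OC)c1OC`, case B. In each the step is the passage of two linked aromatic rings through one plane. In both drawings the axis leaves a heteroaromatic ring and ends on a benzene ring that carries a fused partner. The source of both energies and geometries is a neural network potential named OrbMol v2. The drawings part at the rings themselves: case A hangs a naphthalene on a thiophene, with sulfur at S4, and case B hangs a methylindole on a triazole, with nitrogen at N10. The fused partner is a benzene ring holding H6 in case A and a pyrrole ring holding H15 in case B. The far ends carry a spiro piperidine with a benzyl group on its nitrogen in case A, and a methoxy-substituted anilino group on the pyridine ring in case B; we leave those aside and watch the axis.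

We take case A first and read the edges of the axis. Of the four atoms beside the axis of case A, S4 is bare, C5 belongs to a fused ring, C9 bears a hydrogen and C8 belongs to a fused ring. We then swing the naphthalene through in our heads, edge by edge. Going through the plane brings C5 of case A past C9 and S4 past C8. Barriers count from the starting minimum, as gas-phase electronic energy. The top of the swing is a saddle point 12.5 kcal/mol above the start for case A. One starting conformer of each molecule was followed. The end minus the start of case A comes to 0.6 kcal/mol, and the two count as level. Now we follow the angle on the board. The twist about C2-C1 of case A goes from about 65° in the form it leaves to 3° at the saddle point and to about 80° in the form it reaches. At the transition state the torsion C5-C2-C1-C8 of case A comes to 180°. Which atoms meet on the way through? On the edge where C5 of case A faces C9, the closest contact at the transition state is H7···H9 at 1.84 Å, and at the saddle point, where S4 of case A meets C8, S4···H6 is down to 2.27 Å. What do the bonds at the axis do at the top? In the form it leaves the angle C2-C1-C9 of case A is 120°, at the transition state 118°, in the form it reaches 120°. C2-C1 of case A reads 1.49 Å at the saddle point, against 1.48 Å in the form it leaves and 1.48 Å in the form it reaches. The potential imitates ωB97M-V in def2-TZVPD.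

Now we move the pen to case B and read its edges. Next to the axis of case B, C12 bears a hydrogen, C13 belongs to a fused ring, N10 is bare and N16 belongs to a fused ring. Here the indole swings in place of the naphthalene. Going through the plane brings C13 of case B past N10 and C12 past N16. The next line on the board is a 3.4 kcal/mol barrier for case B. The end of case B lies at 0.3 kcal/mol against the start, which counts as level. The twist of one ring against the other of case B goes from about 40° in the form it leaves to 1° at the saddle point and to about 40° in the form it reaches. A single saddle point was located for each molecule, and more may exist. Which atom meets the indole hydrogen? Where C13 of case B passes N10, the nearest approach is H15···N10 at 2.38 Å. From case B to case A the barrier goes up by 9.1 kcal/mol. We hold the drawings side by side once again, sulfur and naphthalene against nitrogen and indole. These are different molecules, so a gap in barrier need not come from the axis alone.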